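`CC[CH:5]=[O:8].N[C:6]1([NH2:9])C[CH2:3]1`

Bonds to make: C3-C5 and H9-O8; bonds to break: C6-C3 and N9-H9, all in `CC[CH:5]=[O:8].N[C:6]1([NH2:9])C[CH2:3]1>>[H]/[N:9]=[C:6](/N)C[CH2:3][CH:5](CC)[OH:8]`. What changes in this step is this: a carbon-carbon bond forms, a hydrogen-oxygen bond forms, a carbon-carbon bond breaks, a hydrogen-nitrogen bond breaks, a carbon-nitrogen single bond becomes a double bond and a carbon-oxygen double bond becomes a single bond; the class of this step holds steps that start from two molecules, taken from a public data set and computed anew, that share one pattern of such changes with it. The sorting looks at the changing bonds and at which of them share an atom, at nothing beyond in the molecules; the members hold up to 10 non-hydrogen atoms.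

The aldehyde is propanal: C5 is the carbonyl carbon, bearing an ethyl group and one hydrogen, and O8 is its oxygen. The other molecule is a diaminocyclopropane, its three-membered carbon ring made of C6, C3 and one further methylene carbon. C6 carries both amino groups; one of these has the nitrogen N9, with H9 among its hydrogens. C3 is a ring methylene carbon bonded directly to C6.

C6-C3 is a ring bond, so the three-membered ring opens when it breaks, and C3 goes over to C5 through the new bond C3-C5. H9 leaves nitrogen for oxygen. C6-N9 rises to a double bond and C5-O8 drops to a single bond. At the saddle point the reacting atoms C3, C5, O8, H9, N9 and C6 form a ring of six atoms. The product is an open chain with an amidine at one end: C6 now bears the double bond to N9, which has one hydrogen left, and its other amino group, while C5 bears a hydroxyl group, O8 with the former H9.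

Barriers from the separated molecules, in electronic energy, in the gas phase, on geometries optimised at B3LYP-D3(BJ)/def2-SVP. This step's barrier reads 25.7 kcal/mol at M06-2X/def2-TZVP and 24.5 kcal/mol at ωB97M-V/def2-TZVP, a move by -1.2 kcal/mol. Its class, 98 steps computed alike, has a median of +1.6 kcal/mol for that change, with eight of ten from +0.6 kcal/mol to +2.7 kcal/mol: this step lies under the lower end of that span. Take the barrier at M06-2X/def2-TZVP of a next step computed alike and add the median of its class; the barrier at ωB97M-V/def2-TZVP should lie within 1.1 kcal/mol of that: it held in eight of ten or more of these steps. For this step the sum of 25.7 kcal/mol and the median is 27.3 kcal/mol; the barrier at ωB97M-V/def2-TZVP is 24.5 kcal/mol, 2.8 kcal/mol away, outside the allowance; without the median the distance is 1.2 kcal/mol; here the barrier at M06-2X/def2-TZVP taken as it is lies nearer than the sum. The 98 steps counted include this step.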